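Let us start with what the forecaster has on the board and what it lacks. It has the two drawn molecules, the product, the list of bonds that change, and the question. It has no geometry, no energy and no bond order from any calculation.

The structures first. Partner A is `C=[C:7]=[O:6]`, which bears O6 and C7, and partner B is `C[C:4]#[C:3]O`, which bears C3 and C4. The product `C=[C:7]1[O:6][C:3](O)=[C:4]1C` is a ring of four atoms as drawn, with a methylene group outside the ring on C7, a hydroxyl group on C3 and a methyl group on C4. To get there, C4-C7 forms and C3-O6 forms. In the drawing C7-O6 drops to a single bond, and the triple bond C3-C4 becomes a double bond.

Now the reasoning from the structures alone. The forecaster reasoned that C7 would be the electrophilic centre of its molecule. It reasoned that the hydroxyl group would push electron density through the triple bond onto C4. The forecaster expected C4 to attack C7, with positive charge expected to gather on C3 next to the hydroxyl oxygen. O6 was expected to take up negative charge and then to swing toward C3 and close the ring. On the lengths, the forecaster therefore expected the carbon-carbon contact at the saddle point to be shorter than the carbon-oxygen contact. On the height of the climb, the forecaster thought that additions of this kind to a plain alkyne should be demanding, and that closing the ring through the oxygen end should be the less easy mode. It reasoned that the hydroxyl group would open a polar route and that the methyl group would help somewhat, so it expected the climb to come out under that of a plain alkyne. On the position of the saddle point, the forecaster pictured one bond partly made and the other still long, and it concluded that the transition state should be central.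

We turn to the computed saddle point, where the reacting atoms form a ring of four atoms. We take the carbon-carbon contact to begin with, and the optimised structure has a C4-C7 distance of 1.62 Å at the transition state. The forecast of 2.05 Å for C4-C7 is 0.43 Å longer than the calculated value. Across the ring we find a C3-O6 distance of 2.33 Å. On this second contact, the forecast of 2.30 Å for C3-O6 is 0.03 Å shorter than the calculated value and counts as a hit. For reference, the finished ring has a C4-C7 distance of 1.47 Å at the product end of the path and a C3-O6 distance of 1.39 Å.

How far have the bonds come? A word on terms: by bond order is meant the Wiberg bond order in the IAO basis, by charge the IAO charge, at B3LYP-D3(BJ)/def2-SVP. Counted that way, C4-C7 has covered 70% of the way to its product bond order at the transition state, and C3-O6 has covered 7% of the way to its product bond order. On average the two forming bonds stand at 39% of their change in bond order. As for where the saddle point lies on the path, the blind forecast that the transition state would be central does not hold: the transition state is early.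

What remains is the height. Our convention: what follows is electronic energy at M06-2X/def2-TZVP on geometries from B3LYP-D3(BJ)/def2-SVP in the gas phase wherever nothing else is named, with each barrier counted from the complex of the two partners. The calculation gives a barrier of 39.0 kcal/mol in electronic energy above the complex of the two partners at M06-2X/def2-TZVP//B3LYP-D3(BJ)/def2-SVP in the gas phase. The blind forecast of 19.0 kcal/mol for the barrier in electronic energy above the complex of the two partners at M06-2X/def2-TZVP//B3LYP-D3(BJ)/def2-SVP in the gas phase lies 20.0 kcal/mol under the calculated value.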